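Groups at the reacting atoms first, read off `CN/[N:9]=[NH+:6]\[CH2-:8].C[CH:5](C)C>>CN[NH:9][NH:6][CH2:8][C:5](C)(C)C`: N9 carries a methylamino group and a double bond to N6, N6 carries one hydrogen and the formal positive charge, and C8, bonded to N6, is a methylene end with the formal negative charge. In the partner, isobutane, C5 is the central carbon, with three methyl groups and the lone hydrogen H5. Sorted by what happens to the bonds, this step stands with steps that start from two molecules, from a public data set, recomputed alike, in which likewise a carbon-carbon bond forms, a hydrogen-nitrogen bond forms, a carbon-hydrogen bond breaks and a nitrogen-nitrogen double bond becomes a single bond. For the class it counts which bonds change and which of them share an atom, nothing else in the molecules; no member has more than 9 non-hydrogen atoms. Note to self: `[CH2-:8]/[NH+:6]=[N:9]\NC` is an open chain of three nitrogens, capped by a methyl carbon at one end and C8 at the other, and `C[CH:5](C)C` is a separate saturated hydrocarbon. Two bonds form and one breaks, as drawn. The new C5-C8 bond joins the central carbon of isobutane to the methylene end. The C5-H5 bond breaks, and H5 goes to N9 in the new N9-H5 bond. N9-N6 drops to a single bond. At the saddle point C5, H5, N9, N6 and C8 form a ring of five atoms. In the product `CN[NH:9][NH:6][CH2:8][C:5](C)(C)C`, with both formal charges gone, N9 bears the former H5 beside the methylamino group, and C8 links N6 to C5, now a tert-butyl carbon. On geometries from B3LYP-D3(BJ)/def2-SVP throughout: electronic energies in the gas phase, with barriers from the separated molecules. This step's barrier reads 50.4 kcal/mol at M06-2X/def2-TZVP and 49.6 kcal/mol at ωB97M-V/def2-TZVP, a move by -0.8 kcal/mol. Of its class 44 steps are computed alike: for them that move has a median of -0.9 kcal/mol, and eight of ten lie between -1.4 kcal/mol and -0.1 kcal/mol: this step lies inside that span. For a next step computed alike expect the barrier at ωB97M-V/def2-TZVP within 0.8 kcal/mol of its barrier at M06-2X/def2-TZVP plus the class's median: eight of ten or more of the counted steps lay inside. Taken as it is, this step's barrier at M06-2X/def2-TZVP misses the one at ωB97M-V/def2-TZVP by 0.8 kcal/mol; with the median added it reads 49.5 kcal/mol and misses by 0.1 kcal/mol: within the allowance. The 44 steps counted include this step.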